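`CO[C:2]1=[N:7][C@H:5](c2ccccc2)[CH2:8]1`

A methoxy group sits on C2 and a phenyl group on C5, the two substituents of the four-membered ring in the reaction as drawn, `CO[C:2]1=[N:7][C@H:5](c2ccccc2)[CH2:8]1>>CO[C:2](/[N:7]=[CH:5]\c1ccccc1)=[CH2:8]`. The step drawn here, read from left to right, is a four-electron ring opening of a 1-azetine. The ring of the reactant consists of four atoms in the sequence C2, N7, C5, C8. C2 carries the one double bond of the ring, the bond to N7, and its other ring neighbour is C8; the oxygen of the methoxy group stands on it as its third substituent. N7 bears no hydrogen and has the two ring neighbours C2 and C5. C5 is the one stereocentre of the reactant: it bears a hydrogen and the phenyl group, and it is bonded to N7 and C8. C8 is a methylene carbon with two hydrogens, bonded to the ring carbons C2 and C5, and no other group stands on it. Reactant and product are isomers: no atom enters or leaves, and no hydrogen changes its place. The phenyl ring and the methoxy group stay intact from left to right. One bond breaks, C8-C5, and none forms, and this opens the ring. C8-C2 rises to a double bond. N7-C5 rises to a double bond. C2-N7 drops to a single bond. In the open-chain product, C8 is a methylene end on C2, and C5 bears its hydrogen and the phenyl group and is no longer a stereocentre. Geometries from B3LYP-D3(BJ)/def2-SVP; on them electronic energies in the gas phase, barriers from the reactant at its lowest located minimum. At B3LYP/def2-SVP this step's barrier is 37.8 kcal/mol, at B3LYP-D3(BJ)/def2-SVP 36.5 kcal/mol: a move by -1.3 kcal/mol. For that change the class's median is -0.3 kcal/mol over 328 steps computed alike; eight of ten lie between -1.3 kcal/mol and +0.3 kcal/mol; this step lies at the lower edge of that span. A small median move, -0.3 kcal/mol: on a next step of this class computed alike allow for 1.0 kcal/mol around the barrier at B3LYP/def2-SVP with the median added: so near the sum came to the barrier at B3LYP-D3(BJ)/def2-SVP in eight of ten or more of these steps. On this step itself 37.8 kcal/mol with the median added gives 37.5 kcal/mol, 1.0 kcal/mol from the 36.5 kcal/mol at B3LYP-D3(BJ)/def2-SVP: within that allowance.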